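Two alkyl groups flank the reacting atoms in `CC[C:8]([N-:9][N+:4]#[C:7]C)=[O:1]>>CC[c:8]1[n:9][n:4][c:7](C)[o:1]1`: an ethyl group sits on C8 and a methyl group sits on C7. The step drawn here, read from left to right, is a ring closure of an N-acyl nitrile imine to a 1,3,4-oxadiazole. Between these two groups the reactant is an open chain of five atoms, running O1, C8, N9, N4, C7. O1 is doubly bonded to C8, and this pair is the carbonyl group of the acyl end. C8 has three neighbours: O1, N9 and the ethyl carbon. N9 bears a formal negative charge and has two neighbours, C8 and N4. N4 bears a formal positive charge and is triply bonded to C7. C7 has two neighbours as drawn, N4 and the methyl carbon. The two formal charges stand on adjacent nitrogen atoms, and the molecule as a whole is neutral. All the hydrogen atoms belong to the ethyl and methyl groups, and reactant and product hold the same atoms. One bond forms in the step: C7-O1, which joins the two ends of the chain. No bond breaks. Three bonds change their order as drawn, with the product written in alternating single and double bonds. C8-O1 drops to a single bond. N9-C8 rises to a double bond. C7-N4 drops from a triple to a double bond. The product `CC[c:8]1[n:9][n:4][c:7](C)[o:1]1` is a five-membered ring with one oxygen and two nitrogen atoms, and it carries no formal charge. O1 now bears both C7 and C8, while C7 keeps its methyl group and C8 its ethyl group. Both barriers are electronic energies in the gas phase, counted from the reactant at its lowest located minimum, on geometries from B3LYP-D3(BJ)/def2-SVP. -3.2 kcal/mol: by so much this step's barrier moves from M06-2X/def2-TZVP, 8.0 kcal/mol, to ωB97M-V/def2-TZVP, 4.8 kcal/mol. In its class, 97 steps computed alike, the same change comes to -3.2 kcal/mol in the median and to between -3.4 kcal/mol and -3.1 kcal/mol in eight of ten: this step lies inside that span. For a next step of this class computed alike: add the class's median to the barrier at M06-2X/def2-TZVP and allow for 0.2 kcal/mol: in eight of ten or more of these steps the sum lay that near the barrier at ωB97M-V/def2-TZVP. On this step itself 8.0 kcal/mol with the median added gives 4.8 kcal/mol, 0.0 kcal/mol from the 4.8 kcal/mol at ωB97M-V/def2-TZVP: within that allowance; with nothing added the two barriers lie 3.2 kcal/mol apart; this step is itself among the 97 steps counted.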